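Start with what you can read off the drawing: `[N-:7]=[N+:3]=[O:8].C=CCOC(=O)[CH:2]=[CH2:9]>>C=CCOC(=O)[C@@H:2]1[O:8][N:3]=[N:7][CH2:9]1`. As drawn, from left to right, this step is a 1,3-dipolar cycloaddition of nitrous oxide to an alkene. What sits at the reacting atoms? In the alkene, C2 bears the ester group and one hydrogen, while C9 is a methylene end with no substituent. The single-bonded oxygen of the ester carries an allyl group. Nitrous oxide is an unbranched chain of three atoms with N3 in the middle: as drawn, N3 holds a positive formal charge, N7 a negative one, and O8 none. Which bonds must change? O8 bonds to C2, and the new bond O8-C2 forms; N7 bonds to C9, and the new bond N7-C9 forms. C2-C9 drops to a single bond, and O8-N3 drops to a single bond. What do you get? A ring runs from C2 through O8, N3, N7 and C9 back to C2, with a double bond between N3 and N7, and both formal charges are gone. In the product, C2 is a stereocentre. One level serves throughout, B3LYP-D3(BJ)/def2-SVP, and the energies are electronic; no structure was relaxed in a solvent model: each such model acts on the gas-phase geometries as they are; each barrier stands above the separated molecules. In a conductor-like polarizable continuum model of acetonitrile this step's barrier is 23.0 kcal/mol; in the SMD (solvation model based on density) continuum model of acetonitrile it is 21.2 kcal/mol: the change of model shifts the barrier by -1.8 kcal/mol. Taking the 284 counted steps of the class together, the median shift of the barrier is -1.5 kcal/mol; eight of ten lie between -1.9 kcal/mol and -1.2 kcal/mol; this step is one of the counted; it lies within that span. If a further step of this class is in question, its barrier in the conductor-like model of acetonitrile less 1.5 kcal/mol stands for the one in the SMD model of acetonitrile; the margin on that is 0.4 kcal/mol (so far does the span reach from its median); that margin is on the change of model alone. Carried out on this step, the rule gives 23.0 kcal/mol less 1.5 kcal/mol, that is 21.5 kcal/mol; in the SMD model of acetonitrile the calculation finds 21.2 kcal/mol; the gap, 0.3 kcal/mol, lies inside the margin; had nothing been taken off, 1.8 kcal/mol would lie between the two.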